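In `C[C:7](C)=[C:6]=O.C[Si](C)(C)[C:4]#[CH:9]>>C[Si](C)(C)[C:4]1=[CH:9][C:6](=O)[C:7]1(C)C`, two methyl groups sit on C7, and C7 is doubly bonded to C6, the carbon that also holds the oxygen. On the other partner a trimethylsilyl group sits on C4, while C9 carries only a hydrogen. C7-C4 forms and C6-C9 forms. C7-C6 drops to a single bond, and C4-C9 drops from a triple to a double bond. The product is a four-membered ring that keeps the carbon-oxygen double bond, with both methyl groups on one ring carbon and the silyl group on a ring carbon of the remaining carbon-carbon double bond.

As drawn, from left to right, this step is a [2+2] cycloaddition of a ketene with an alkyne to a cyclobutenone.

What does a chemist planning this reaction want to know? How high is the barrier, in which kind of energy, and counted from where? One saddle point carries several barrier figures, all of them correct.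

For the energies, unless something else is named, an energy here is an electronic energy at ωB97M-V/def2-TZVP on geometries from B3LYP-D3(BJ)/def2-SVP in the gas phase, and a barrier is counted from the separated molecules. On that convention the step faces a 23.9 kcal/mol barrier in electronic energy above the separated molecules at ωB97M-V/def2-TZVP//B3LYP-D3(BJ)/def2-SVP in the gas phase.

Now the other kinds of energy, one at a time. What does zero-point energy do to the figure? With it the step faces a 24.3 kcal/mol barrier in electronic energy with zero-point energy above the separated molecules at ωB97M-V/def2-TZVP//B3LYP-D3(BJ)/def2-SVP in the gas phase. The enthalpy of activation is the difference in enthalpy between the transition state and the starting molecules, the heat that has to go in to bring them to the top of the pass. For this step the calculation has a 23.9 kcal/mol barrier in enthalpy above the separated molecules at ωB97M-V/def2-TZVP//B3LYP-D3(BJ)/def2-SVP in the gas phase. And in free energy? There the step faces a 35.7 kcal/mol barrier in free energy (harmonic, 1 atm) above the separated molecules at ωB97M-V/def2-TZVP//B3LYP-D3(BJ)/def2-SVP in the gas phase. How does the treatment of the low modes enter? The same saddle point then carries a 36.8 kcal/mol barrier in free energy (low modes after Grimme, 1 atm) above the separated molecules at ωB97M-V/def2-TZVP//B3LYP-D3(BJ)/def2-SVP in the gas phase. And the standard state? A switch of standard state brings a 33.8 kcal/mol barrier in free energy (harmonic, 1 M) above the separated molecules at ωB97M-V/def2-TZVP//B3LYP-D3(BJ)/def2-SVP in the gas phase. The same switch with the low modes treated after Grimme brings a 34.9 kcal/mol barrier in free energy (low modes after Grimme, 1 M) above the separated molecules at ωB97M-V/def2-TZVP//B3LYP-D3(BJ)/def2-SVP in the gas phase.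

All of these count from the separated molecules. Yet the two partners also form a complex at the reactant end of the path, and that minimum is a starting point of its own. From the complex, the step faces a 27.3 kcal/mol barrier in electronic energy above the complex of the two partners at ωB97M-V/def2-TZVP//B3LYP-D3(BJ)/def2-SVP in the gas phase. In enthalpy, the same start gives a 25.9 kcal/mol barrier in enthalpy above the complex of the two partners at ωB97M-V/def2-TZVP//B3LYP-D3(BJ)/def2-SVP in the gas phase. In free energy, the calculation has a 29.4 kcal/mol barrier in free energy (harmonic, 1 atm) above the complex of the two partners at ωB97M-V/def2-TZVP//B3LYP-D3(BJ)/def2-SVP in the gas phase. How far apart do the two zeros lie? Counted from the complex of the two partners the barrier in electronic energy at B3LYP-D3(BJ)/def2-SVP in the gas phase is 5.2 kcal/mol higher than counted from the separated molecules. Keep basis-set superposition in mind: with a double-zeta basis, partners that sit close use each other's basis functions, so the complex and the saddle point both come out a few kcal/mol too low relative to the separated molecules.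

Where does the step lead? The step has a reaction energy in electronic energy between the minima at the two ends of the path at B3LYP-D3(BJ)/def2-SVP in the gas phase that comes to -34.8 kcal/mol. The path shows a reaction energy in electronic energy between the minima at the two ends of the path at ωB97M-V/def2-TZVP//B3LYP-D3(BJ)/def2-SVP in the gas phase that comes to -33.3 kcal/mol.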